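The drawing asks for one new bond and two broken ones in `C[C:8]1=[C:3](Br)[CH2:9]S[CH2:4]1>>C[c:8]1[c:3](Br)[cH:9]s[cH:4]1.[H][H]`: H9-H4 forms, while H9-C9 and C4-H4 break. H9 is bonded to C9 and H4 to C4, the two ring carbons joined to the sulfur. Both of these hydrogens end up in one molecule of dihydrogen.

What else has to change in the ring? It has five atoms: C8, C3, C9, C4 and the sulfur. C8 bears the methyl group, C3 bears the bromine, and the one double bond of the reactant lies between these two carbons. In the product as drawn, C9-C3 rises to a double bond, C8-C4 rises to a double bond and C3-C8 drops to a single bond. As drawn, from left to right, this step is a loss of dihydrogen from a five-membered ring (a 1,4-elimination across the ring).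

Where do the structures come from? The saddle point of this step and the minima on both sides were optimised at B3LYP-D3(BJ)/def2-SVP, and each further level is a single point on those structures. Two questions are open: how high is the barrier, and how far does that number differ from level to level? What follows is electronic energy at B3LYP-D3(BJ)/def2-SVP in the gas phase, with each barrier counted from the reactant at its lowest located minimum, wherever nothing else is named.

What does passing to PBE0-D3(BJ)/def2-SVP do to the barrier of this step? Set against B3LYP-D3(BJ)/def2-SVP, PBE0-D3(BJ)/def2-SVP//B3LYP-D3(BJ)/def2-SVP moves the barrier, counted from the reactant at its lowest located minimum, by 0.1 kcal/mol: the two values count as about the same; both barriers are in electronic energy in the gas phase.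

The remaining level, ωB97X-D/def2-TZVP, carries a new name in both of its parts, functional and basis set. What does passing to it do? Set against B3LYP-D3(BJ)/def2-SVP, ωB97X-D/def2-TZVP//B3LYP-D3(BJ)/def2-SVP raises the barrier, counted from the reactant at its lowest located minimum, by 4.8 kcal/mol; both barriers are in electronic energy in the gas phase.

With the shifts settled, how high is the barrier itself? The level of the optimisation yields a barrier that comes to 61.9 kcal/mol above the reactant at its lowest located minimum, in electronic energy at B3LYP-D3(BJ)/def2-SVP in the gas phase. The next level in the series yields a barrier that comes to 61.8 kcal/mol above the reactant at its lowest located minimum, in electronic energy at PBE0-D3(BJ)/def2-SVP//B3LYP-D3(BJ)/def2-SVP in the gas phase. The third figure is a barrier that comes to 66.7 kcal/mol above the reactant at its lowest located minimum, in electronic energy at ωB97X-D/def2-TZVP//B3LYP-D3(BJ)/def2-SVP in the gas phase.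

One question remains: what lies between the two sides of the equation, once the ring product and dihydrogen have parted? The calculation arrives at a 17.9 kcal/mol reaction energy between the separate, relaxed molecules of the two sides, in electronic energy at B3LYP-D3(BJ)/def2-SVP in the gas phase. In the same order of levels, next stands a 21.4 kcal/mol reaction energy between the separate, relaxed molecules of the two sides, in electronic energy at PBE0-D3(BJ)/def2-SVP//B3LYP-D3(BJ)/def2-SVP in the gas phase. The series closes with an 18.6 kcal/mol reaction energy between the separate, relaxed molecules of the two sides, in electronic energy at ωB97X-D/def2-TZVP//B3LYP-D3(BJ)/def2-SVP in the gas phase.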